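For `CC[n:9]1[n:4][c:2](-c2ccc(C(=O)OC)cc2)[o:3][c:5]1=O>>CC[N-:9][N+:4]#[C:2]c1ccc(C(=O)OC)cc1.O=[C:5]=[O:3]`, the bonds that have to break are C2-O3 and N9-C5, and no bond has to form between atoms that are apart in the reactant. The step drawn here, read from left to right, is a loss of carbon dioxide from a 1,3,4-oxadiazol-2(3H)-one to a nitrile imine. The reactant `CC[n:9]1[n:4][c:2](-c2ccc(C(=O)OC)cc2)[o:3][c:5]1=O` contains a five-membered ring running N9, N4, C2, O3, C5, with the bond from C5 to N9 closing it. N9 carries an ethyl group and is bonded to N4 and C5. C5 is a carbonyl carbon: it bears an oxygen outside the ring by a double bond and is joined to the ring oxygen O3 by a single bond. C2 is joined to N4 by a double bond and to O3 by a single bond, and it also bears a benzene ring. That benzene ring carries a methyl ester group para to C2. The reactant has no formal charges. Cutting C2-O3 and N9-C5 divides the ring into two fragments. One fragment is carbon dioxide, in which C5-O3 rises to a double bond and C5 bears two doubly bonded oxygens. The other fragment is an open chain in which C2-N4 is a triple bond and C2 bears the aryl group as its one other substituent. In this chain, N4 has a formal positive charge, and N9 has the ethyl group and a formal negative charge. Counted from the reactant at its lowest located minimum: electronic energies, gas phase, geometries from B3LYP-D3(BJ)/def2-SVP throughout. At B3LYP-D3(BJ)/def2-SVP this step's barrier is 55.0 kcal/mol, at B3LYP-D3(BJ)/def2-TZVP 52.1 kcal/mol: a move by -2.9 kcal/mol. In its class, 92 steps computed alike, the same change comes to -2.8 kcal/mol in the median and to between -3.2 kcal/mol and -2.5 kcal/mol in eight of ten: this step lies inside that span. For a next step of this class computed alike, add the class's median to its barrier at B3LYP-D3(BJ)/def2-SVP and allow 0.4 kcal/mol either way for the barrier at B3LYP-D3(BJ)/def2-TZVP: it held in eight of ten or more of these steps. With nothing added this step's barriers at B3LYP-D3(BJ)/def2-SVP and at B3LYP-D3(BJ)/def2-TZVP lie 2.9 kcal/mol apart; with the median added the sum reads 52.2 kcal/mol and misses by 0.1 kcal/mol: within the allowance. This step belongs to the 92 steps counted. B3LYP-D3(BJ)/def2-TZVP puts this step's barrier too low: on the same geometries ωB97M-V/def2-TZVP gives 61.4 kcal/mol.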